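`CC[C:1]#[N+:9][CH2-:7].CC(C)(C)[C:8]#[CH:5]`

Let us stand at the board and begin with what both reactions share. One partner stays put, `CC[C:1]#[N+:9][CH2-:7]`: C1 carries an ethyl group and a triple bond to N9, N9 bears the formal positive charge, and the methylene carbon C7 on N9 bears the formal negative charge. The other partner brings a triple bond of its own, between C8 and C5, with a hydrogen on C5. We draw the tert-butyl case as `CC[C:1]#[N+:9][CH2-:7].CC(C)(C)[C:8]#[CH:5]>>CC[C:1]1=[N:9][CH2:7][CH:5]=[C:8]1C(C)(C)C`. Two bonds form, C1-C8 and C7-C5, and the product is a five-membered ring.

What varies is the group on C8: tert-butyl in `[CH:5]#[C:8]C(C)(C)C`, 4-nitrophenyl in `[CH:5]#[C:8]c1ccc([N+](=O)[O-])cc1`. C8 gains a bond in this step. The varied group sits directly on that atom. What does this one swap do to the barrier? How far has each new bond come at the transition state, and where does the charge sit on the reacting carbons?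

We need an energy scale now: what follows is electronic energy at ωB97M-V/def2-TZVP on geometries from B3LYP-D3(BJ)/def2-SVP in the gas phase, with each barrier counted from the separated molecules, wherever nothing else is named. Across the pair, from the tert-butyl member to the 4-nitrophenyl member the barrier in electronic energy above the separated molecules at ωB97M-V/def2-TZVP//B3LYP-D3(BJ)/def2-SVP in the gas phase goes down by 3.4 kcal/mol, from 8.2 kcal/mol to 4.8 kcal/mol.

Now we look at the transition states. For the bonds and charges we read there, the bond orders are of Wiberg's kind, in the IAO basis and the charges are IAO charges, at B3LYP-D3(BJ)/def2-SVP. Along the path, the transition state is early in both members. We take the bonds one at a time. The varied group sits on C8. How far has C1-C8, the bond that C8 itself makes, come? The share of its change in bond order that C1-C8 has made at the transition state of the tert-butyl member, 18%, is larger than that at the transition state of the 4-nitrophenyl member, 12%. We move across to the hydrogen-bearing end of the triple bond. What of C7-C5, and of the charge on C8 itself? The two members are about the same in the share of its change in bond order that C7-C5 has made and the charge on C8, all at the transition state. Inside the tert-butyl member we can set the two new bonds against one another: C7-C5 and C1-C8 are about equally far along at the transition state of the tert-butyl member.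

Where does the step end? Both products hold the ring of C1, N9, C7, C5 and C8, with the varied group on C8. The reaction energy in electronic energy between the separate, relaxed molecules of the two sides at ωB97M-V/def2-TZVP//B3LYP-D3(BJ)/def2-SVP in the gas phase for the 4-nitrophenyl member, -96.5 kcal/mol, is lower than that for the tert-butyl member, -94.0 kcal/mol.

Back to the transition states, and to the charges on the three remaining carbons, each at one end of a new bond. At C7, the methylene carbon of the unchanged partner, the charge on C7 at the transition state of the 4-nitrophenyl member, -0.27 e, is more negative than that at the transition state of the tert-butyl member, -0.23 e. At C5, the carbon that carries the hydrogen, the charge on C5 at the transition state of the 4-nitrophenyl member, -0.22 e, is more positive than that at the transition state of the tert-butyl member, -0.27 e. At C1, the carbon that takes up C8, the charge on C1 at the transition state of the 4-nitrophenyl member, 0.08 e, is more positive than that at the transition state of the tert-butyl member, 0.01 e.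

Does the charge on C1 go along with the barrier here?

In this pair the lower barrier in electronic energy above the separated molecules at ωB97M-V/def2-TZVP//B3LYP-D3(BJ)/def2-SVP in the gas phase goes with the more positive charge on C1 at the transition state.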